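`O=[S@@:8](c1c(F)c(F)c(F)c(F)c1F)[O:9][CH2:4][C:2]#[CH:6]`

Sulfur S8 carries a pentafluorophenyl ring, a doubly bonded oxygen and the singly bonded oxygen O9, and O9 is joined to the methylene carbon C4, which stands next to the alkyne carbon C2 and its terminal partner C6. The reaction as drawn is `O=[S@@:8](c1c(F)c(F)c(F)c(F)c1F)[O:9][CH2:4][C:2]#[CH:6]>>O=[S@:8](c1c(F)c(F)c(F)c(F)c1F)([CH:6]=[C:2]=[CH2:4])=[O:9]`. The step drawn here, read from left to right, is a [2,3] rearrangement of a propargyl sulfinate to an allenyl sulfone.

The molecule on the left is a sulfinate ester in which the three-carbon chain is attached through oxygen: O9 bridges S8 and C4, and S8 has no bond to any carbon of that chain. C4 bears two hydrogens, C2 bears none, and C6 bears one, with the triple bond running between C2 and C6.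

The molecule on the right is a sulfone. Its sulfur S8 is bonded to two doubly bound oxygens, of which O9 is one, to the pentafluorophenyl ring and to C6. The three-carbon chain now hangs from sulfur by its other end, and O9 has no bond to carbon.

The new bond is C6-S8, and the bond that is gone is C4-O9. C2-C4 rises to a double bond, O9-S8 rises to a double bond, and C6-C2 drops to a double bond. In the product C2 is the central carbon of the allene unit, doubly bonded to each neighbour. C6 is the allene carbon that carries sulfur and one hydrogen, and C4 is the methylene end of the unit.

Both levels are run on one set of geometries, from B3LYP-D3(BJ)/def2-SVP; by reaction energy is meant the difference between the reactant and the product, each at its lowest located minimum; the energies are electronic, in the gas phase. From M06-2X/def2-TZVP to ωB97M-V/def2-TZVP this step's reaction energy goes from -6.6 kcal/mol to -9.6 kcal/mol: the reaction energy shifts by -3.0 kcal/mol. Among the 78 steps counted for this class, the shift has its median at -3.1 kcal/mol; -3.6 kcal/mol to -2.5 kcal/mol holds eight of ten; this step is among those counted and lies inside that span. For a further step of this class, take 3.1 kcal/mol off its reaction energy at M06-2X/def2-TZVP to estimate the one at ωB97M-V/def2-TZVP, with a margin of 0.6 kcal/mol, that span's farthest reach from its median; what the margin covers is the shift's spread among the counted steps, not the error of either level. For this step the rule yields -6.6 kcal/mol less 3.1 kcal/mol, that is -9.7 kcal/mol, against -9.6 kcal/mol at ωB97M-V/def2-TZVP, a gap of 0.1 kcal/mol, inside the margin.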